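Groups at the reacting atoms first, straight off the drawing of `CC[C:3](=[C:1]=[O:2])[C:5](C)=[O:4].CO[C:6]#[CH:10]>>CC[c:3]1[c:1](=[O:2])[cH:10][c:6](OC)[o:4][c:5]1C`: C3 carries an ethyl group and C5 a methyl group. The step drawn here, read from left to right, is a [4+2] cycloaddition of an alpha-oxoketene with an alkyne to a 4H-pyran-4-one. Keeping the atoms straight: in `CC[C:3](=[C:1]=[O:2])[C:5](C)=[O:4]`, C3 is double-bonded to the ketene carbon C1, C1 is double-bonded to O2, and C3 is singly bonded to C5, the carbonyl carbon of the acetyl group, whose oxygen is O4. In `[CH:10]#[C:6]OC`, a triple bond joins C6, which bears the methoxy group, to C10, which bears a hydrogen. Two bonds form, O4-C6 and C1-C10, joining the ends of the four-atom stretch O4, C5, C3, C1 to the two alkyne carbons. O4-C5 drops to a single bond, C3-C1 drops to a single bond, and C5-C3 rises to a double bond. C6-C10, triple in the alkyne, is a double bond in the product. That product, `CC[c:3]1[c:5](C)[o:4][c:6](OC)[cH:10][c:1]1=[O:2]`, is a six-membered ring of C3, C1, C10, C6, O4 and C5, with O2 as the carbonyl oxygen on C1. Nothing was optimised in a solvent model: the gas-phase geometries are kept, and the energy in such a model is computed on them as they are; the level is B3LYP-D3(BJ)/def2-SVP throughout, and the kind of energy is electronic; barriers are heights above the separated molecules. For this step a barrier of 7.2 kcal/mol in the gas phase stands beside one of 9.8 kcal/mol in a conductor-like polarizable continuum model of acetonitrile: the change of medium shifts the barrier by +2.6 kcal/mol. Taking the 277 counted steps of the class together, the barrier shifts by a median of +2.6 kcal/mol, in eight of ten steps by +1.4 kcal/mol to +3.3 kcal/mol; this step belongs to those counted and lies within that span. If a further step of this class is in question, the class's rule gives that step's barrier in the conductor-like model of acetonitrile as the one in the gas phase plus 2.6 kcal/mol, in most cases within 1.2 kcal/mol (so far does the span reach from its median); the margin speaks of the shift alone and leaves open whether the continuum model is right. For the step at hand, 7.2 kcal/mol plus 2.6 kcal/mol gives 9.8 kcal/mol, the very value computed in the conductor-like model of acetonitrile, to the tenth; with nothing added the gap would be 2.6 kcal/mol.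

How often such an estimate holds was counted on some computed cases of the class; for further cases it may hold less often.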